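The first molecule, `C/[N+:8]([CH2-:9])=[CH:5]\C#N`, has a positively charged nitrogen N8 that carries a methyl group. On one side of N8 stands the methylene carbon C9, drawn with the negative charge. On the other side stands C5, drawn with a double bond to N8 and bearing a hydrogen and a cyano group. The second molecule, `CS(=O)(=O)/[CH:4]=[CH:3]/C`, is an alkene. Its carbon C4 bears the methylsulfonyl group, and its carbon C3 bears a methyl group.

The product `CS(=O)(=O)[C@H:4]1[CH2:9][N:8](C)[C@@H:5](C#N)[C@@H:3]1C` is a saturated ring of five atoms, four carbons and one nitrogen. In it C5 is joined to C3 and C9 is joined to C4, so C5-C3 forms and C9-C4 forms. C3-C4 drops to a single bond, and so does C5-N8. The cyano-bearing carbon ends up next to the methyl-bearing carbon, and the methylene carbon next to the one with the sulfonyl group. The shape of the transition state is endo.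

Three things are open. How long are the two new bonds at different places on the way? Where on the path does the transition state lie? How high is the climb?

Two conventions are needed for what comes next. For the bonds, by bond order is meant the Wiberg bond order in the IAO basis. For the energies, what follows is electronic energy at B3LYP-D3(BJ)/def2-SVP in the gas phase wherever nothing else is named, with each barrier counted from the complex of the two partners.

What do the two carbon-carbon contacts look like on the reactant side of the path? The things to look at are the distances from C5 to C3 and from C9 to C4, and the energy that goes with them. In the calculation, 26% into the stretch of the path in which the bonds change, the electronic energy at B3LYP-D3(BJ)/def2-SVP in the gas phase stands at 1.8 kcal/mol above the complex of the two partners; C5-C3 is 2.41 Å long (bond order 0.23), C9-C4 is 2.57 Å long (0.18).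

Where is the top of the path? According to the computed path, the transition state lies at 32% of the stretch of the path in which the bonds change. In terms of the bonds, judged by how far the bond changes have come, the transition state is early.

How high is that top? The saddle point stands for a barrier of 1.9 kcal/mol in electronic energy above the complex of the two partners at B3LYP-D3(BJ)/def2-SVP in the gas phase. On the same geometries, the second method yields a barrier of 2.8 kcal/mol in electronic energy above the complex of the two partners at ωB97M-V/def2-TZVP//B3LYP-D3(BJ)/def2-SVP in the gas phase.

Is there any resting place between the two ends, or does the ring close in one go? On this question, along the path the bonds change in one stage.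

At which place does each new bond reach the middle of its change? For the bond at the cyano-bearing carbon, C5-C3 is half changed at 52% of the stretch of the path in which the bonds change. For the bond at the methylene carbon, C9-C4 is half changed at 58% of that stretch.

What remains is the product side. There the same two distances and their bond orders are worth looking at again, along with the energy relative to the starting complex. On that side, 74% into the stretch of the path in which the bonds change, the electronic energy at B3LYP-D3(BJ)/def2-SVP in the gas phase stands at 12.8 kcal/mol below the complex of the two partners; C5-C3 is 1.85 Å long (bond order 0.75), C9-C4 is 2.03 Å long (0.68).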